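The trifluoromethyl member is `C[N+:7]([CH-:5][C:6](C(F)(F)F)=[CH2:2])=[CH2:1]>>C[N:7]1[CH:5]=[C:6](C(F)(F)F)[CH2:2][CH2:1]1`, and the cyclobutyl member is `C[N+:7]([CH-:5][C:6](C1CCC1)=[CH2:2])=[CH2:1]>>C[N:7]1[CH:5]=[C:6](C2CCC2)[CH2:2][CH2:1]1`. One class holds both reactions shown: taken from left to right as drawn, either one is a 1,5-electrocyclisation of a C-vinyl azomethine ylide.

The same five labelled atoms carry the change in both reactions: N7, C1, C2, C5 and C6. On the left-hand side of each stands an open chain. C1 is a methylene end joined by a double bond to N7, which bears a methyl group and a formal positive charge. N7 is joined by a single bond to C5, which bears the formal negative charge. C5 is joined by a single bond to C6, and C6 by a double bond to C2, the second methylene end. On the right-hand side of each stands a neutral five-membered ring, with N7, C5, C6, C2 and C1 in that sequence around it. The right-hand side has one bond that the left-hand side lacks: C1-C2 forms and closes the ring. No connection between these atoms is gone. As drawn, N7-C1 drops to a single bond, C6-C2 drops to a single bond, and C5-C6 rises to a double bond. One group differs: the trifluoromethyl member has a trifluoromethyl group where the cyclobutyl member has a cyclobutyl group. On both sides of each reaction, that group is bonded to C6, directly on an atom whose bonds change.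

What is compared throughout is the reaction energy at B3LYP-D3(BJ)/def2-SVP in the gas phase; neither kind of energy has structures of its own: structures and harmonic frequencies are those of B3LYP-D3(BJ)/def2-SVP; either member's reaction energy is a difference between the reactant and the product, each at its lowest located minimum: right-hand side less left-hand side; lower means further towards the negative; at 1.0 kcal/mol or less apart, two reaction energies are too close to call; the conditions behind a free energy are an ideal gas at 1 atm for each molecule, and 298.15 K. Taken in electronic energy, the reaction energy is -41.1 kcal/mol in the trifluoromethyl member's case and -39.6 kcal/mol in the cyclobutyl member's; the trifluoromethyl member's reaction energy is the lower of the two, by 1.5 kcal/mol. For the reaction energy in free energy the calculation returns -38.2 kcal/mol for the trifluoromethyl member and -36.8 kcal/mol for the cyclobutyl member; the two differ by 1.4 kcal/mol, with the trifluoromethyl member the lower. The difference, the cyclobutyl member's reaction energy less the trifluoromethyl member's, is what a formal exchange would cost or give: the cyclobutyl member's reaction forwards together with the trifluoromethyl member's backwards. On going from electronic energy to free energy the reaction energy of the trifluoromethyl member shifts by +2.9 kcal/mol, the one of the cyclobutyl member by +2.8 kcal/mol; the difference between the two changes by 0.1 kcal/mol, from +1.5 kcal/mol to +1.4 kcal/mol. For this class the count runs over 154 pairs, which draw on 112 reactions: the median shift of a reaction energy is 2.7 kcal/mol in size, the median change of a difference 0.3 kcal/mol; eight in ten differences change by 0.8 kcal/mol or less; for the 132 pairs that can be ranked in electronic energy, the ranking in free energy is the same in 125, reversed in none and too close to call in 7; this pair was itself counted for the class. In the case of one more pair from this class, take the difference as it stands in electronic energy and use that value in free energy: eight pairs out of ten stay within 0.8 kcal/mol; the lower member stays the lower in 125 of 132 pairs that can be ranked; one reaction energy alone shifts by 2.7 kcal/mol in the median, at least double the 0.3 kcal/mol of a difference; agreement between the two settings is counted; the accuracy of the harmonic treatment is a separate matter. In this pair the difference changes by 0.1 kcal/mol, within the rule's 0.8 kcal/mol; in electronic energy as in free energy, the lower reaction energy belongs to the trifluoromethyl member.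

How often such an estimate holds was counted on some computed cases of the class; for further cases it may hold less often.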